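`COC(=O)[CH:6]=[N+:4]=[N-:1].CCS(=O)(=O)[C:7]#[N:8]`

Two bonds have to be made, C6-C7 and N1-N8, in the reaction `COC(=O)[CH:6]=[N+:4]=[N-:1].CCS(=O)(=O)[C:7]#[N:8]>>CCS(=O)(=O)[C:7]1=[N:8][N:1]=[N:4][C@@H:6]1C(=O)OC`. The step drawn here, read from left to right, is a 1,3-dipolar cycloaddition of a diazo compound to a nitrile. Nothing is drawn as broken outright: C6-N4 drops to a single bond, and the triple bond C7-N8 stands as a double bond in the drawn ring.

Read the two partners atom by atom. In the diazo compound `COC(=O)[CH:6]=[N+:4]=[N-:1]`, C6 carries one hydrogen and the ester group and is bonded to N4, the central nitrogen, which bears the formal positive charge. N1, at the end of the chain, bears the formal negative charge. In the nitrile `CCS(=O)(=O)[C:7]#[N:8]`, C7 carries the ethylsulfonyl group through its sulfur atom and is triply bonded to N8.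

The new links join carbon to carbon and nitrogen to nitrogen, so a ring closes. As drawn, `CCS(=O)(=O)[C:7]1=[N:8][N:1]=[N:4][C@@H:6]1C(=O)OC` has a ring of five atoms: C6, C7, N8, N1 and N4. C6 is now a stereocentre that holds its hydrogen and the ester group, C7 holds the sulfonyl group, and N1 and N4 are drawn doubly bonded to each other. The drawn product carries no formal charges.

That settles the structures at the two ends, and the path between them comes next. The level is B3LYP-D3(BJ)/def2-SVP in the gas phase and the energies are given in electronic energy, unless something else is named; a barrier is counted from the complex of the two partners. By bond order is meant the Wiberg bond order in the IAO basis.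

The atoms to look at are C6 and C7 on one side, N1 and N8 on the other. At 2% of the stretch of the path in which the bonds change the electronic energy at B3LYP-D3(BJ)/def2-SVP in the gas phase is 4.6 kcal/mol above the complex of the two partners, with C6-C7 at 2.51 Å (bond order 0.09), N1-N8 at 2.73 Å (0.04).

Where does the transition state lie? The transition state lies at 38% of the stretch of the path in which the bonds change.

How high is that saddle point? The calculation gives a barrier in electronic energy above the complex of the two partners at B3LYP-D3(BJ)/def2-SVP in the gas phase that comes to 12.1 kcal/mol. Beside it stands a barrier in electronic energy above the complex of the two partners at ωB97M-V/def2-TZVP//B3LYP-D3(BJ)/def2-SVP in the gas phase that comes to 16.6 kcal/mol.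

How far have the two forming bonds come at the saddle point? The two forming bonds have made 34% of their change in bond order at the transition state, on average: by that measure (under 40% early, over 60% late) it is early; where it lies on the way, in per cent of the stretch, is another measure.

Which of the two new bonds has come further there? At the transition state, N1-N8 is less advanced than C6-C7.

Do C6-C7 and N1-N8 change together or one after the other? Along the path N1-N8 lags behind C6-C7. On the scale of the stretch, C6-C7 is half changed at 40% of the stretch of the path in which the bonds change, and N1-N8 is half changed at 66% of that stretch. Along the path the bonds change in one stage.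

Once more the atoms to look at are N1 and N8, the nitrogen pair of the ring, with C6 and C7 beside them. At 74% of the stretch of the path in which the bonds change the electronic energy at B3LYP-D3(BJ)/def2-SVP in the gas phase is 2.8 kcal/mol above the complex of the two partners, with C6-C7 at 1.56 Å (bond order 0.89), N1-N8 at 1.99 Å (0.57). At 74% of that stretch the path is not yet at its end: the energy there lies 8.3 kcal/mol above the minimum at the product end of the path. The step has a reaction energy in electronic energy between the minima at the two ends of the path at B3LYP-D3(BJ)/def2-SVP in the gas phase that comes to -5.5 kcal/mol.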